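Look at the step as drawn, class: `c1cccc(O[C@@:5](OC(C)(C)C)([O-:8])[NH2+:11][C@@H](C(N[C@H]2CN([C@@H]2C)c2nc3c(cc2F)c(=O)c(cn3C2CC2)C(O)=O)=O)C)c1.c1cc[c:4](=[O:10])[nH:2]c1>>O([C@:5]([NH:11][C@@H](C(=O)N[C@@H]1[C@@H](C)N(C1)c1c(cc2c(c(C(=O)O)cn(c2n1)C1CC1)=O)F)C)(Oc1ccccc1)[OH:8])C(C)(C)C.[c:4]1([OH:10])[n:2]cccc1`. Where are the charges? On the left, N11 carries the formal positive charge and O8 the formal negative one, and both stand close together: N11 is bonded to C5, and C5 bears O8. C5 also holds a phenoxy group and a tert-butoxy group, and N11 holds H11. And the second molecule? The pyridone has H2 on its ring nitrogen N2, and next to N2 stands C4, which bears the carbonyl oxygen O10.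

What happens here is a proton relay through 2-pyridone that turns a zwitterionic tetrahedral adduct into the neutral form.

Which bonds have to change? Two bonds form, O8-H2 and H11-O10, and two break, N11-H11 and N2-H2. On the right, both formal charges are gone: N11 is a neutral nitrogen, O8 is a hydroxyl oxygen, O10 is a hydroxyl oxygen on a pyridine ring, and N2 bears no hydrogen.

What are the distances around the two hydrogens? In the reactant you have N11-H11 of length 1.05 Å at the reactant end of the path and an N2-H2 distance of 1.04 Å at the reactant end. Now turn to the saddle point, where N2-H2 at the transition state, 1.29 Å, is longer than N11-H11, 1.20 Å. On the oxygen side, H11-O10 at the transition state, 1.30 Å, is longer than O8-H2, 1.19 Å. In the product you find O8-H2 measuring 0.99 Å at the product end of the path and an H11-O10 distance of 0.99 Å at the path's end.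

And what do the bond orders say? Note that GFN2-xTB gave the bond orders, of Wiberg's kind. Around H2 the saddle point shows a bond order of 0.45 for O8-H2 at the transition state and a bond order of 0.42 for N2-H2. Around H11 you find a bond order of 0.34 for H11-O10 and a bond order of 0.53 for N11-H11. What about the heavy-atom bonds beside them, C5-O8 and O10-C4? The computed structure has a bond order of 1.14 for C5-O8 and a bond order of 1.33 for O10-C4.

So how high is the step, and where does it stop? You need the energies for that.

Both geometries and energies rest on OrbMol v2, a neural network potential.

For all that comes now, the measure is gas-phase free energy (1 atm, 298 K, Grimme's treatment of low modes), from the minimum at the start of the path, unless noted; at the reactant end the molecules lie together as one complex. For this step the calculation yields a barrier that comes to 2.4 kcal/mol. The two sides differ by a -2.9 kcal/mol reaction energy between the minima at either end, where the products stay together as one complex. The path was followed from one starting conformer. The potential mimics ωB97M-V in def2-TZVPD. A fit to DFT on like steps lowered the energy of the saddle point by three tenths of a kcal/mol.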